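Problem: for `C=[C:7](C)[NH:4][CH:1](N)[N:8](C)C>>[H]/[N:4]=[CH:1]/N.C=[C:7](C)[N:8](C)C`, how high is the barrier above the reactant, and how long are N8-C7, N4-C7 and C1-N8 at the transition state? The convention for the answer is this one. The RGD1 data set gives the saddle point and the energies: electronic energies at B3LYP-D3/TZVP in the gas phase, each side as the set optimised it, each molecule on its own. Ours, on the set's geometries, are the bond orders (Wiberg, IAO basis) and the IAO charges, at B3LYP-D3(BJ)/def2-SVP. The set assigned the saddle point to this reaction with a trained classifier, and it reports no path followed from it at a DFT level.

Solution. Read the structures. In the reactant `C=[C:7](C)[NH:4][CH:1](N)[N:8](C)C`, C1 carries three nitrogens: N4, N8 and an amino group. N4 is also bonded to C7, the substituted carbon of the propenyl group. In the products, `C=[C:7](C)[N:8](C)C` has C7 on N8, and `[H]/[N:4]=[CH:1]/N` keeps C1, N4 and the amino group. So N8-C7 forms, N4-C7 breaks and C1-N8 breaks, and C1-N4 rises to a double bond. The propenyl group is handed from one nitrogen to the other, and the molecule splits in two.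

What kind of transition state does that need? The reacting atoms C1, N4, C7 and N8 form a ring of four atoms there.

How long are the three forming and breaking bonds in that ring? The optimised saddle point has lengths of 1.66 Å for N8-C7 and 1.83 Å for N4-C7 and 1.65 Å for C1-N8 at the transition state.

How far has each bond changed? In bond-order terms, N8-C7 has made 66% of its change in bond order, and N4-C7 has made 52% of its change in bond order. For the third bond, C1-N8 has made 27% of its change in bond order. Note for later: at the transition state, C1-N8 is less advanced than N8-C7. As a measure of evenness I get a synchronicity of 0.78 at the transition state, and the transition state is central.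

How high is the four-membered saddle point? The calculation finds a barrier of 73.1 kcal/mol above the reactant. What does the step cost overall? The two sides differ by a reaction energy of 6.9 kcal/mol. The back reaction then has a reverse barrier of 66.2 kcal/mol above the separate products.

The answer: a barrier of 73.1 kcal/mol above the reactant at B3LYP-D3/TZVP; N8-C7 at 1.66 Å and N4-C7 at 1.83 Å and C1-N8 at 1.65 Å at the transition state.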